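`CC(C)CC(C)(C)[c:5]1[n:7][s:9][c:3](=O)[o:8]1>>CC(C)CC(C)(C)[C:5]#[N+:7][S-:9].O=[C:3]=[O:8]`

`CC(C)(C1CCCC1)[c:5]1[n:7][s:9][c:3](=O)[o:8]1>>CC(C)(C1CCCC1)[C:5]#[N+:7][S-:9].O=[C:3]=[O:8]`

The pair shown is made of two reactions of a single class: from left to right as drawn, a loss of carbon dioxide from a 1,3,4-oxathiazol-2-one to a nitrile sulfide each time.

Single change between the two structures: the isobutyl member carries an isobutyl group where the cyclopentyl member carries a cyclopentyl group. Left-hand side of each: one molecule, built on a five-membered ring. Going round it: C5, N7, S9, C3, O8, and C3 also bears a carbonyl oxygen. Right-hand side of each: two molecules, the nitrile sulfide and carbon dioxide. The bond changes are the same for both members. C5-O8 breaks and S9-C3 breaks. With those two bonds gone, the ring is gone: C5, N7 and S9 stand in the nitrile sulfide, C3 and O8 in carbon dioxide. The right-hand side joins no new pair of atoms. What it has are new multiple bonds: C5-N7 is drawn as a triple bond there, with a formal positive charge on N7 and a formal negative charge on S9. C3-O8 rises to a double bond. The changed group sits further off from the reacting atoms, on the quaternary carbon. That carbon is bonded to C5 on each side, in the ring on the left and at the end of the nitrile sulfide on the right.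

Neither kind of energy has structures of its own: structures and harmonic frequencies are those of B3LYP-D3(BJ)/def2-SVP; what is compared throughout is the reaction energy at B3LYP-D3(BJ)/def2-SVP in the gas phase; lower means further towards the negative; at 1.0 kcal/mol or less apart, two reaction energies are too close to call; either member's reaction energy is a difference between the separate, relaxed molecules of the two sides: right-hand side less left-hand side; free energy is meant at 298.15 K, with each molecule as an ideal gas at 1 atm; two product molecules have more free motion than the one reactant had, and only the free energy counts that gain of entropy.

In electronic energy the reaction energy of the isobutyl member is 16.5 kcal/mol and that of the cyclopentyl member 14.1 kcal/mol: a difference of 2.4 kcal/mol, and the cyclopentyl member lies lower.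

The isobutyl member has a reaction energy of 2.0 kcal/mol in free energy, the cyclopentyl member one of 0.1 kcal/mol; the cyclopentyl member's reaction energy is the lower of the two, by 1.9 kcal/mol.

The cyclopentyl member's reaction energy less the isobutyl member's equals the energy of an exchange on paper, in which the cyclopentyl member's reaction runs forwards and the isobutyl member's backwards.

The step from electronic energy to free energy changes the reaction energy of the isobutyl member by -14.5 kcal/mol and that of the cyclopentyl member by -14.0 kcal/mol; that takes the difference from -2.4 kcal/mol to -1.9 kcal/mol: a change of 0.5 kcal/mol.

In this class, where 189 pairs of 157 reactions are counted, by size, reaction energies shift by 14.0 kcal/mol in the median and differences change by 0.2 kcal/mol; eight in ten differences change by no more than 0.5 kcal/mol; 50 pairs can be ranked in electronic energy, and in free energy the ranking is unchanged in 43, reversed in none and lost, as too close, in 7; that count includes this pair.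

Looking ahead to the next pair of this class, the difference in electronic energy serves as the estimate in free energy, to within 0.5 kcal/mol eight times out of ten; in 43 of the 50 ranked pairs the lower member stays the same; the 0.2 kcal/mol of a difference compares with 14.0 kcal/mol for a reaction energy on its own: at least double; whether the harmonic treatment is right in itself, these counts do not say.

This pair: a change of 0.5 kcal/mol in the difference, within the 0.5 kcal/mol that covers eight pairs in ten; the cyclopentyl member stays the lower member, in electronic energy and in free energy.

How often such an estimate holds was counted on some computed cases of the class; for further cases it may hold less often.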